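In `[CH:6]#[N+:4][S-:3].COC(=O)[C:2]#[C:9]c1ccccc1>>COC(=O)[c:2]1[s:3][n:4][cH:6][c:9]1-c1ccccc1`, the bonds to be made are C6-C9 and S3-C2, the bonds to lose one order are C6-N4 and C9-C2, and no pair of atoms comes apart. The step drawn here, read from left to right, is a 1,3-dipolar cycloaddition of a nitrile sulfide to an alkyne. On the left stand two separate molecules. `[CH:6]#[N+:4][S-:3]` is the parent nitrile sulfide, a chain of C6, N4 and S3 with a triple bond C6-N4, one hydrogen on C6, a formal positive charge on N4 and a formal negative charge on S3. `COC(=O)[C:2]#[C:9]c1ccccc1` is methyl phenylpropiolate, whose triple bond C9-C2 has the methyl ester group on C2 and the phenyl ring on C9. On the right stands one molecule, `COC(=O)[c:2]1[s:3][n:4][cH:6][c:9]1-c1ccccc1`, an isothiazole: a five-membered ring of one sulfur, one nitrogen and three carbon atoms, with no formal charge. The two ends of the nitrile sulfide are the atoms that take up the alkyne: S3, the negative end, attaches to the ester-bearing C2, and C6, the end with the hydrogen, attaches to the phenyl-bearing C9. In the ring as drawn in a Kekulé form, C6-N4 drops to a double bond and C9-C2 drops to a double bond. The level is B3LYP-D3(BJ)/def2-SVP in the gas phase, for geometries and harmonic frequencies too; in this class two molecules become one; for both reaction energies the reactant side's energy is taken off the product side's: a difference between the separate, relaxed molecules of the two sides; each species counts as an ideal gas at 1 atm, 298.15 K. The electronic reaction energy of this step, -84.1 kcal/mol, becomes -66.3 kcal/mol in free energy: the correction amounts to +17.8 kcal/mol. Two molecules end as one, so free motion has turned into vibration: the entropy term alone comes to +14.6 kcal/mol; zero-point energy and thermal enthalpy make up the other +3.2 kcal/mol of the correction. Over 22,021 computed steps of every class in which two molecules become one (up to 28 non-hydrogen atoms), the middle one of the corrections is +18.1 kcal/mol; four in five stay between +16.1 kcal/mol and +19.7 kcal/mol; for a step whose class is not counted, that gives: electronic reaction energy plus 18.1 kcal/mol, margin 2.0 kcal/mol. That margin comes from the classes counted, most of them cycloadditions, and does not hold for every class: many steps that join two molecules add only about 15 kcal/mol. Set apart as this class, 396 counted steps show a median correction of +17.4 kcal/mol, with +15.9 kcal/mol to +19.4 kcal/mol for four in five; this step's own correction lies inside that range. For a further step of the class: add 17.4 kcal/mol to its electronic reaction energy to obtain the one in free energy; margin 2.0 kcal/mol, that range's farthest reach from its median; the two margins come from how far the corrections scatter; the error of the level itself is in neither. On this step, by the count of molecules alone, -84.1 kcal/mol plus 18.1 kcal/mol gives -66.0 kcal/mol, 0.3 kcal/mol from the computed -66.3 kcal/mol: inside the count's margin of 2.0 kcal/mol. The class's rule on this step: -84.1 kcal/mol plus 17.4 kcal/mol gives -66.7 kcal/mol, 0.4 kcal/mol from the computed -66.3 kcal/mol, inside the class's margin of 2.0 kcal/mol; of the two the rule by the count of molecules lands nearer.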